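`Br[c:6]1o[cH:1][cH:2][cH:7]1.N#C/[CH:3]=[CH:9]/C#N`

Two new bonds have to be made here, C6-C3 and C1-C9. Three bonds drop to single bonds on the way, C3-C9, C6-C7 and C2-C1, and C7-C2 rises to a double bond. At the transition state the reacting atoms C6, C3, C9, C1, C2 and C7 form a ring of six atoms. In the bromo member the diene is `Br[c:6]1[cH:7][cH:2][cH:1]o1`, and it meets `N#C/[CH:3]=[CH:9]/C#N`. In the ethyl member the diene is `CCc1ccco1`, and it meets the same partner.

What has been changed between the two? One group, the one on C6. The bromo member carries a bromine atom there, the ethyl member an ethyl group. Where does that put the change relative to the reacting atoms? Right on one of them: C6 is an atom that gains a bond. Keep three questions in mind. How high is the barrier in each member? Do the new bonds stand differently at the transition state? And what happens to the charge on the atoms around the group?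

Start with the energy, and fix the convention at once: unless something else is named, an energy here is an electronic energy at ωB97M-V/def2-TZVP on geometries from B3LYP-D3(BJ)/def2-SVP in the gas phase, and a barrier is counted from the separated molecules. For these two reactions, from the ethyl member to the bromo member the barrier in electronic energy above the separated molecules at ωB97M-V/def2-TZVP//B3LYP-D3(BJ)/def2-SVP in the gas phase goes up by 3.7 kcal/mol, from 12.7 kcal/mol to 16.4 kcal/mol.

Now turn to the two transition states and set them side by side; what you make of them is up to you. You need one more convention here: by bond order is meant the Wiberg bond order in the IAO basis, by charge the IAO charge, at B3LYP-D3(BJ)/def2-SVP. The group stands on C6. The bond to ask about now is C6-C3, and then comes C1-C9. How far has each of them come, and what charge sits on the atoms of the second bond? The two members are about the same in the share of its change in bond order that C6-C3 has made, the share of its change in bond order that C1-C9 has made, the charge on C1 and the charge on C9, all at the transition state.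

Take C6 next, the carbon that bears the group. What charge does it carry in each member? The charge on C6 at the transition state of the ethyl member, 0.24 e, is more positive than that at the transition state of the bromo member, 0.12 e. And C3, its new partner? The charge on C3 at the transition state of the ethyl member, -0.22 e, is more negative than that at the transition state of the bromo member, -0.19 e. Where on the path do the two saddle points stand? The transition state is central in both members.

Now look past the saddle point to the products, `N#C[C@@H]1[C@@H](C#N)[C@]2(Br)C=C[C@H]1O2` and `CC[C@@]12C=C[C@@H](O1)[C@H](C#N)[C@H]2C#N`. Where does each step end? The reaction energy in electronic energy between the separate, relaxed molecules of the two sides at ωB97M-V/def2-TZVP//B3LYP-D3(BJ)/def2-SVP in the gas phase for the bromo member, -15.4 kcal/mol, is higher than that for the ethyl member, -16.8 kcal/mol.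

One last question for you: how far does the effect on the barrier hang on the level? Taken on its own, the barrier in electronic energy above the separated molecules at B3LYP-D3(BJ)/def2-SVP in the gas phase for the ethyl member, 10.8 kcal/mol, is lower than that for the bromo member, 14.2 kcal/mol.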